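`CCC(=O)C(C)(C)[C:5]#[CH:9].C[S:4][OH:2]>>CCC(=O)C(C)(C)/[CH:5]=[CH:9]/[S@:4](C)=[O:2]`

`CC(C)([N+](=O)[O-])[C:5]#[CH:9].C[S:4][OH:2]>>CC(C)([N+](=O)[O-])/[CH:5]=[CH:9]/[S@@:4](C)=[O:2]`

One class holds both reactions shown: taken from left to right as drawn, either one is a syn addition of a sulfenic acid to an alkyne over five centres, giving the vinyl sulfoxide.

Same in the propanoyl member and the nitro member: one partner on the left-hand side is the sulfenic acid, with a methyl group and the hydroxyl unit O2-H2 on S4. The other partner is a terminal alkyne, and its C5 is bonded to a carbon bearing two methyl groups. The right-hand side is a single molecule, the vinyl sulfoxide, with S4 on C9 and the former H2 on C5. Bond changes, for both members: C5-H2 and C9-S4 are new on the right-hand side, and O2-H2 is gone. C5-C9 is drawn as a triple bond on the left-hand side and a double bond on the right-hand side, and S4-O2 goes from a single to a double bond. The one group that differs sits on the dimethyl carbon. In the propanoyl member it is a propanoyl group, attached through its carbonyl carbon. In the nitro member it is a nitro group, attached through its nitrogen. That attachment atom is two bonds from C5 on each side of the reaction, so the changed group stands not on an atom whose bonds change but on a neighbour of one. None of its own bonds changes.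

In the solvent model no structure is relaxed again: reactants and products stand as optimised in the gas phase; which member has the lower, that is the more negative, reaction energy is said only for differences above 1.0 kcal/mol; right-hand side less left-hand side, taken between the separate, relaxed molecules of the two sides: that is either member's reaction energy; the level B3LYP-D3(BJ)/def2-SVP and electronic energy are common to the four reaction energies.

For the reaction energy in the gas phase the calculation returns -25.5 kcal/mol for the propanoyl member and -28.5 kcal/mol for the nitro member, so that the nitro member lies 3.0 kcal/mol lower.

Taken in a conductor-like polarizable continuum model of toluene, the reaction energy is -25.5 kcal/mol in the propanoyl member's case and -28.1 kcal/mol in the nitro member's, so that the nitro member lies 2.6 kcal/mol lower.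

On paper, the nitro member's reaction forwards and the propanoyl member's backwards add up to an exchange, whose energy is the nitro member's reaction energy less the propanoyl member's.

The propanoyl member's reaction energy shifts by 0.0 kcal/mol between the gas phase and the conductor-like model of toluene; the nitro member's shifts by +0.4 kcal/mol; the difference reads -3.0 kcal/mol in the gas phase and -2.6 kcal/mol in the conductor-like model of toluene and so changes by 0.4 kcal/mol.

The count for this class covers 217 pairs built from 172 reactions: a pair's difference changes by a median of 0.3 kcal/mol, against 0.5 kcal/mol for a reaction energy alone, both as sizes; in eight pairs out of ten the change is 0.5 kcal/mol or less; 144 pairs can be ranked in the gas phase, and in the conductor-like model of toluene the ranking is unchanged in 137, reversed in none and lost, as too close, in 7; this pair is part of that count.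

Looking ahead to the next pair of this class, carry the difference in the gas phase over unchanged; eight times out of ten the difference in the conductor-like model of toluene lies within 0.5 kcal/mol of that; in 137 of the 144 ranked pairs the lower member stays the same; single reaction energies are shifted more, but less than twice as much: 0.5 kcal/mol against 0.3 kcal/mol in the median; agreement between the two settings is counted; the accuracy of the continuum model is a separate matter.

This pair: a change of 0.4 kcal/mol in the difference, within the 0.5 kcal/mol that covers eight pairs in ten; and the nitro member keeps the lower reaction energy from the gas phase to the conductor-like model of toluene.

How often such an estimate holds was counted on some computed cases of the class; for further cases it may hold less often.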